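`CCC[C:5]#[N+:9][S-:4].COC(=O)[C:3]#[C:2]C(F)(F)F`

A propyl chain sits on C5, and C5 is joined by a triple bond to N9, which carries the formal positive charge and bears S4, the atom with the formal negative charge: `CCC[C:5]#[N+:9][S-:4]`. In the other partner, `COC(=O)[C:3]#[C:2]C(F)(F)F`, C2 and C3 are the two ends of a carbon-carbon triple bond. C2 bears the trifluoromethyl group and C3 bears the methyl ester group, whose carbonyl carbon is attached to C3 and is itself no reacting atom. Neither alkyne carbon carries a hydrogen. The chain of C5, N9 and S4 thus has a carbon at one end and sulfur at the other, and the alkyne offers two carbons with different groups on them.

Which end meets which is read off the reaction as drawn: `CCC[C:5]#[N+:9][S-:4].COC(=O)[C:3]#[C:2]C(F)(F)F>>CCC[c:5]1[n:9][s:4][c:3](C(=O)OC)[c:2]1C(F)(F)F`. The product `CCC[c:5]1[n:9][s:4][c:3](C(=O)OC)[c:2]1C(F)(F)F` holds a five-membered ring with sulfur and nitrogen as neighbours. Going round it, the atoms run C5, N9, S4, C3, C2 and back to C5. Two bonds form: C5-C2 forms between the carbon with the propyl chain and the carbon with the trifluoromethyl group, and S4-C3 forms between sulfur and the carbon with the ester group. The propyl and trifluoromethyl groups therefore stand on neighbouring ring atoms, and the ester group stands next to sulfur. The sulfur-nitrogen bond is present in the reactant and in the product. Every atom of both partners is found in the product, and each of the three groups stays on the carbon that carried it. The formal charges on N9 and S4 are absent from the product as drawn.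

No structure was relaxed in a solvent: each number there rests on single points at the gas-phase geometries and is set against the gas phase; energies are electronic, at B3LYP-D3(BJ)/def2-SVP, the barrier counted from the complex of the two partners; 0.5 kcal/mol or less counts as about the same. The calculation gives the step a barrier of 10.9 kcal/mol in the gas phase. For acetonitrile, the conductor-like model raises the barrier by 0.6 kcal/mol; SMD raises it by 0.6 kcal/mol. For toluene, the conductor-like model raises the barrier by 0.2 kcal/mol; SMD raises it by 0.1 kcal/mol: both count as about the same as in the gas phase. Between the two solvents in the conductor-like model the barrier differs by 0.4 kcal/mol, which counts as about the same. The charges are IAO charges. The labelled atoms are C5, N9 and S4 of the three-atom chain and the alkyne carbons C2 and C3; at them C5-C2 and S4-C3 form, while C5-N9 and C2-C3 are triple bonds as drawn in the reactants and ring bonds as drawn in the product. Signs aside, the labelled atoms bear about as much charge at the transition state as at the reactant end of the path. Take 100 steps computed alike whose labelled atoms bear about as much charge, signs aside, at the transition state: acetonitrile in the conductor-like model lowers the barrier in 51 of them, leaves it about the same in 33 and raises it in 16; this step is among the 16 with the higher barrier; in SMD acetonitrile raises this step's barrier.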